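What could the forecaster see, and what could it not? It saw the drawn structures, the list of bonds that change and the setting of the calculation. No energy and no length reached it. The step as drawn is this: `C(/c1ccc(N(C)C)c2c1cccc2)=C1\C(=O)N(C(S1)=S)[C@H]([C@]([O-:4])([NH+:6]1CCCC1)OCC(F)(F)F)CC(C)C.c1c[nH:3][c:1](=[O:7])cc1>>c1c2c(/C=C3\SC(N([C@@H](CC(C)C)[C@]([N:6]4CCCC4)(OCC(F)(F)F)[OH:4])C3=O)=S)ccc(N(C)C)c2ccc1.[c:1]1([OH:7])[n:3]cccc1`. The step is a proton relay by way of 2-pyridone that turns a zwitterionic tetrahedral adduct into the neutral one.

What can anyone read off that drawing? In the substrate one carbon bears O4, with a formal negative charge, and N6, with a formal positive charge. That carbon also bears the trifluoroethoxy group. N6 carries H6. In the pyridone, H3 sits on N3 and O7 sits on C1. Two bonds form, O4-H3 and H6-O7; two break, N6-H6 and N3-H3.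

What would one need to judge the barrier? The forecaster reasoned that the charge-separated reactant was poorly stabilised in the gas phase. It pictured the pyridone bridging O4 and the ammonium proton in a cyclic arrangement. The forecaster judged the ring to be preorganised for this geometry. Heavy atoms should need to move only slightly. The barrier should stem chiefly from moving light atoms, and zero-point and thermal corrections should erode it further.

And the lengths of the bonds to H3? The forecaster argued that the alkoxide O4 was the strongest base present and that N3-H3 was the nearest acid. H3 should then be further along than H6. The forecaster expected H3 to stand roughly between N3 and O4 at the transition state. N3-H3 should be clearly stretched, and O4-H3 should be only slightly longer.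

These questions need a calculation, and here gas-phase free energy (298 K and 1 atm, low modes treated after Grimme) is meant, measured from the path's first minimum; at the start of the path the molecules lie together as a single complex. The source of the energies and structures is OrbMol v2 (a neural network potential).

What separates the two sides in energy? The calculation arrives at a reaction energy that comes to -1.4 kcal/mol from one end of the path to the other, where the products lie together as one complex.

How high is the climb between them? This step carries a 1.9 kcal/mol barrier, and the blind guess of 3.0 kcal/mol for the barrier proved 1.1 kcal/mol too high. The barrier counts from a single conformer and arrangement of the partners, and a lower one may exist.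

How far has each bond changed at the saddle point? A bond order has to be defined before it can answer that. GFN2-xTB yielded the bond orders, of Wiberg's kind. For H6, the calculation reports N6-H6 with a bond order of 0.68 at the saddle and H6-O7 with a bond order of 0.21. For H3, it reports N3-H3 with a bond order of 0.34 and O4-H3 with a bond order of 0.52. The carbon-oxygen bond of the pyridone shows O7-C1 with a bond order of 1.37.

What do the distances add? Around H6, the optimised structures set N6-H6 at 1.04 Å in the path's first minimum beside an N6-H6 separation of 1.11 Å at the saddle point. The partner on the pyridone side shows H6-O7 at 1.46 Å in the transition state and H6-O7 at 1.00 Å at the product end.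

That leaves H3. On the pyridone side, the computed geometries have N3-H3 measuring 1.05 Å at the path's reactant end and N3-H3 at 1.37 Å at the saddle point. The forecast of 1.22 Å for N3-H3 ended up 0.15 Å too short. Set against the other proton, N6-H6 at the transition state, 1.11 Å, is shorter than N3-H3, 1.37 Å.

What remains is the bond that H3 makes to the substrate, with O4-H3 at 0.99 Å at the path's product end and O4-H3 at 1.14 Å in the transition structure. Concerning that distance, the guess of 1.27 Å for O4-H3 came out 0.13 Å too long. The potential approximates ωB97M-V with def2-TZVPD. To agree with DFT on like steps, the energy of the saddle point was lowered by three tenths of a kcal/mol.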